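`Clc1ccc([CH:3]=[N+:6]=[N-:2])cc1.CS[CH:5]=[CH2:4]`

Look at the ring in which everything happens: at the saddle point the reacting atoms C3, C4, C5, N2 and N6 form a ring of five atoms. Where do these atoms come from? Three of them belong to the diazo compound `Clc1ccc([CH:3]=[N+:6]=[N-:2])cc1`, in which C3 bears the chlorophenyl group, N6 stands in the middle with a positive formal charge, and N2 is the negatively charged end. The other two belong to the alkene `CS[CH:5]=[CH2:4]`, where C5 bears the methylthio group and C4 is the methylene end.

Which bonds does the drawing ask for? C3-C4 forms, and N2-C5 forms. C3-N6 drops to a single bond, and C4-C5 drops to a single bond as well. That gives the product `CS[C@@H:5]1[N:2]=[N:6][C@H:3](c2ccc(Cl)cc2)[CH2:4]1`, and the whole step is `Clc1ccc([CH:3]=[N+:6]=[N-:2])cc1.CS[CH:5]=[CH2:4]>>CS[C@@H:5]1[N:2]=[N:6][C@H:3](c2ccc(Cl)cc2)[CH2:4]1`.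

Now to the question you meet whenever you quote a barrier: a barrier at which level? The saddle point and the minima on both sides of it were optimised at B3LYP-D3(BJ)/def2-SVP in the gas phase, and each further level is a single point on those structures. Keep one convention in mind: unless something else is named, an energy here is an electronic energy at B3LYP-D3(BJ)/def2-SVP in the gas phase, and a barrier is counted from the separated molecules.

How far does the barrier of this step differ when you exchange the level, and in which direction? Take the levels in turn, beginning with the one that keeps the name of the geometry's own functional. For this saddle point, going from B3LYP-D3(BJ)/def2-SVP to B3LYP/6-31G(d)//B3LYP-D3(BJ)/def2-SVP, in electronic energy in the gas phase, raises the barrier, counted from the separated molecules, by 7.2 kcal/mol (this shift includes the effect of dropping the dispersion correction). What about the next name, with the basis set of the geometry kept? Here going from B3LYP-D3(BJ)/def2-SVP to PBE0-D3(BJ)/def2-SVP//B3LYP-D3(BJ)/def2-SVP, in electronic energy in the gas phase, moves the barrier, counted from the separated molecules, by 0.6 kcal/mol, which counts as about the same. And with the other basis set under that same name? In that case going from B3LYP-D3(BJ)/def2-SVP to PBE0-D3(BJ)/def2-TZVP//B3LYP-D3(BJ)/def2-SVP, in electronic energy in the gas phase, raises the barrier, counted from the separated molecules, by 1.7 kcal/mol.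

With the shifts in hand, you can ask for the heights themselves, in the same order of levels. Computed for this cycloaddition, on the geometries optimised at B3LYP-D3(BJ)/def2-SVP, the saddle point's and those of the minima on both sides, the barrier in electronic energy above the separated molecules in the gas phase comes to 10.6 kcal/mol at B3LYP-D3(BJ)/def2-SVP, 17.8 kcal/mol at B3LYP/6-31G(d), 10.0 kcal/mol at PBE0-D3(BJ)/def2-SVP and 12.3 kcal/mol at PBE0-D3(BJ)/def2-TZVP.

What does the step give back once the ring of the product is closed? At the geometry's own level you find a -30.5 kcal/mol reaction energy in electronic energy between the separate, relaxed molecules of the two sides at B3LYP-D3(BJ)/def2-SVP in the gas phase. The second level yields a -26.7 kcal/mol reaction energy in electronic energy between the separate, relaxed molecules of the two sides at B3LYP/6-31G(d)//B3LYP-D3(BJ)/def2-SVP in the gas phase. The third comes with a -38.4 kcal/mol reaction energy in electronic energy between the separate, relaxed molecules of the two sides at PBE0-D3(BJ)/def2-SVP//B3LYP-D3(BJ)/def2-SVP in the gas phase. For the fourth, the calculation has a -35.5 kcal/mol reaction energy in electronic energy between the separate, relaxed molecules of the two sides at PBE0-D3(BJ)/def2-TZVP//B3LYP-D3(BJ)/def2-SVP in the gas phase.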